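Start with the groups in the drawing: in `C[C@@H:6]1[C:3](C(F)(F)F)=[CH:8][CH2:1][S:2]1(=O)=O>>C/[CH:6]=[C:3](/C(F)(F)F)[CH:8]=[CH2:1].O=[S:2]=O`, a methyl group sits on C6 and a trifluoromethyl group on the neighbouring C3. As drawn, from left to right, this step is a cheletropic loss of sulfur dioxide from a 3-sulfolene to a diene. The reactant `C[C@@H:6]1[C:3](C(F)(F)F)=[CH:8][CH2:1][S:2]1(=O)=O` is a five-membered ring of four carbons and one sulfur, and the sulfur carries two oxygens. S2 is held in that ring by two bonds to carbon, one to C6 and one to the methylene carbon C1. C6 is a stereocentre as drawn, with one hydrogen beside its methyl group. C3 and C8 are joined by the double bond of the ring. Two molecules stand on the product side. One is sulfur dioxide, `O=[S:2]=O`. The other is the open-chain diene `[CH2:1]=[CH:8]/[C:3](=[CH:6]\C)C(F)(F)F`, whose diene unit runs C6, C3, C8, C1 in that order. Two bonds break: C6-S2 and C1-S2. No bond appears between atoms that were apart in the reactant. C6-C3 rises to a double bond, C8-C1 rises to a double bond, and C3-C8 drops to a single bond. The stereocentre at C6 is gone on the product side, and the new double bond at C6 is drawn with the methyl and trifluoromethyl groups on opposite sides. C1 stands as the methylene end of the diene.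

A single level serves throughout, B3LYP-D3(BJ)/def2-SVP in the gas phase, for geometries and harmonic frequencies too; throughout this class one molecule becomes two; both reaction energies are taken between the separate, relaxed molecules of the two sides, the reactant side's energy being taken off the product side's. This step has an electronic reaction energy of 8.8 kcal/mol; with zero-point energy it stands at 5.1 kcal/mol: a correction of -3.7 kcal/mol. Zero-point energy is what vibrations hold even at absolute zero; where one molecule splits, some of its vibrations turn into translation and rotation of the two parts, which takes from the product side's zero-point energy. Across all classes, over 8,144 computed steps in which one molecule becomes two (none larger than 24 non-hydrogen atoms), -3.8 kcal/mol is the median correction, and from -5.0 kcal/mol to -2.4 kcal/mol lie four in five; for any such step of a class not counted here: take 3.8 kcal/mol off its electronic reaction energy; margin 1.4 kcal/mol. -3.5 kcal/mol is the median correction of 493 counted steps of this one class; four in five of them lie from -3.8 kcal/mol to -3.2 kcal/mol; this step's own correction lies inside that range. For a further step of the class: take 3.5 kcal/mol off its electronic reaction energy to obtain the one with zero-point energy; margin 0.3 kcal/mol, that range's farthest reach from its median; such a margin covers the correction alone and says nothing of how accurate either reaction energy is. The coarser rule, worked on this step, gives 5.0 kcal/mol where the calculation has 5.1 kcal/mol: 0.1 kcal/mol apart, inside the coarser rule's margin of 1.4 kcal/mol. The class's rule on this step: 8.8 kcal/mol less 3.5 kcal/mol gives 5.3 kcal/mol, 0.2 kcal/mol from the computed 5.1 kcal/mol, inside the class's margin of 0.3 kcal/mol; of the two the rule by the count of molecules lands nearer. On the same geometries the more reliable ωB97M-V/def2-TZVP gives this step an electronic reaction energy of +17.4 kcal/mol.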